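Consider the groups around the two reacting atoms in `c1(C(Nc2cccc(-c3ccccc3)c2)=O)c([O-:9])noc1Cc1ccc(cc1)OC.C=C[CH2:7][Br:3]>>c1cc(OC)ccc1Cc1c(C(Nc2cc(ccc2)-c2ccccc2)=O)c(no1)[O:9][CH2:7]C=C.[Br-:3]`. The substrate carries its formal negative charge on O9. O9 stands on a ring carbon bonded to the ring nitrogen, and the adjacent ring carbon bears a carboxamide group. In the allyl bromide, C7 is a methylene carbon bonded to Br3 and to a vinyl group. O9-C7 forms and C7-Br3 breaks.

The step is a displacement of halide from an alkyl halide by an aryloxide.

The forecaster reasoned that the charge on O9 would be spread over the ring nitrogen and the ring, and that the carboxamide would withdraw further density. It reasoned that the amide hydrogen could lie in a contact with O9 that would have to be weakened as O9 engaged C7. The forecaster judged that these features should raise the barrier. The unhindered allylic carbon should work the other way, and the vinyl group should help through overlap of its pi system with the reacting orbital. The forecaster thought bromide a good leaving group. The forecaster concluded that the balance of these features should fix the barrier. The forecaster inferred that a weak nucleophile and a moderate driving force should give a fairly central transition state. Both bonds should be stretched beyond their normal lengths at that point.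

GFN2-xTB provided charges and Wiberg bond orders. For the bond to bromine, the geometry of the reactants has C7-Br3 at 1.98 Å at the path's reactant end. The saddle point shows lengths of 1.97 Å for O9-C7 and 2.57 Å for C7-Br3 in the transition state. The same structure carries O9-C7 with a bond order of 0.35 and C7-Br3 with a bond order of 0.41. On the forming bond, the forecast of 2.00 Å for O9-C7 turned out 0.03 Å too long. The guess of 2.40 Å for C7-Br3 came out 0.17 Å too short. The product has an O9-C7 distance of 1.45 Å at the end of the path.

Which partner gives electrons? The substrate has given up charge at the transition state, and the allyl bromide has taken up charge at the saddle point.

How high is the step? Structures and energies rest on the neural network potential OrbMol v2. In what follows, the zero is the complex of both partners, with gas-phase free energy (Grimme's treatment of low modes, 298 K, 1 atm), save where noted. The computation yields a 16.9 kcal/mol barrier. The blind forecast of 15.0 kcal/mol for the barrier ended up 1.9 kcal/mol too low. The barrier rests on a single starting conformer. The potential approximates ωB97M-V with def2-TZVPD.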